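How high is the barrier to this step? I begin with the drawing: `N(c1cc(ncn1)-n1cc(nc1)CCC[N:7](CCC[CH2:6][Br:9])CC#C)C(NCC)=S>>n1c(NC(NCC)=S)cc(-n2cnc(c2)CCC[N+:7]2([CH2:6]CCC2)CC#C)nc1.[Br-:9]`.

In kind, the step is a displacement of bromide by an amine of the same chain, which closes a ring.

I read the bonds off the structures. N7-C6 forms. C6-Br9 breaks. Those are the two changes I track.

Now the neighbours. N7 is a tertiary amine nitrogen with three carbon chains on it. One is a propargyl group. One is a propyl chain carrying an imidazole, and that imidazole holds a pyrimidine with a thiourea group on it. The third is a four-carbon chain whose terminal methylene is C6, and C6 bears Br9. The alkyne, both heteroaromatic rings and the thiourea group stay as drawn. The product has a five-membered ring. Its ring nitrogen carries a positive formal charge, and bromide leaves as an anion.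

I have three questions. How close are N7 and C6 at the saddle? How long is C6-Br9 there? How much of each bond is present at that point?

I need reference lengths. The computation shows a C6-Br9 separation of 1.95 Å at the path's start, and on the other side an N7-C6 distance of 1.52 Å at the product end. Between those two pictures stands a structure with 2.00 Å for N7-C6 and 2.51 Å for C6-Br9 at the transition state. That settles my first two questions.

Distances leave my third question open. I turn to bond orders: the bond orders are Wiberg values, computed with GFN2-xTB. I find N7-C6 with a bond order of 0.36 in the transition structure and C6-Br9 with a bond order of 0.53.

Now the energy. The origin of both energies and geometries is OrbMol v2 (a neural network potential). I fix the convention: the measure is gas-phase electronic energy, from the starting minimum, unless noted. For this ring closure I get a barrier that comes to 25.4 kcal/mol. The path began from one starting conformer.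

Where does the step finish? The closing figure is a reaction energy that comes to -1.7 kcal/mol between the path's two minima, the products lying together as an ion pair. The potential approximates ωB97M-V in def2-TZVPD.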